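`O=[C:8]=[CH:4]Cl.BrC=[C:1]=[O:3]`

Two bonds have to be made: C4-C1 forms between the chlorine-bearing carbon of `O=[C:8]=[CH:4]Cl` and the central carbon of `[O:3]=[C:1]=CBr`, and C8-O3 forms between the central carbon of the chlorinated molecule and the oxygen of the brominated one. No bond is lost outright. C4-C8 drops to a single bond, and C1-O3 drops to a single bond.

What do these changes build? The product is `O=[C:8]1[O:3]/[C:1](=C/Br)[C@@H:4]1Cl`. C8, C4, C1 and O3 now make a ring of four atoms. C8 keeps its double bond to the outer oxygen, C1 keeps its double bond to the bromine-bearing carbon outside the ring, and C4 carries the hydrogen and the chlorine.

As drawn, from left to right, this step is a [2+2] cycloaddition of two ketenes to a 4-alkylidene beta-lactone (the diketene type).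

Where do the energies of this step come from? The saddle point and the minima on both sides were optimised at B3LYP-D3(BJ)/def2-SVP, in the gas phase. The other two levels, M06-2X/6-31G(d) and M06-2X/def2-TZVP, are single points on those geometries. Two questions are open: how high is the barrier at each level, and how far does each single point stand from the level of the geometry? Energies are given in electronic energy at B3LYP-D3(BJ)/def2-SVP in the gas phase, unless something else is named, and a barrier is counted from the separated molecules.

How high, then, is the saddle point? For these two ketenes, the calculation arrives at a barrier of 15.4 kcal/mol in electronic energy above the separated molecules at B3LYP-D3(BJ)/def2-SVP in the gas phase. Next comes a barrier of 17.1 kcal/mol in electronic energy above the separated molecules at M06-2X/6-31G(d)//B3LYP-D3(BJ)/def2-SVP in the gas phase. The remaining single point carries a barrier of 18.9 kcal/mol in electronic energy above the separated molecules at M06-2X/def2-TZVP//B3LYP-D3(BJ)/def2-SVP in the gas phase.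

What separates the two ends of the step, the pair of open-chain molecules and the ring? The optimised structures give a reaction energy of -35.4 kcal/mol in electronic energy between the separate, relaxed molecules of the two sides at B3LYP-D3(BJ)/def2-SVP in the gas phase. The next single point has a reaction energy of -40.6 kcal/mol in electronic energy between the separate, relaxed molecules of the two sides at M06-2X/6-31G(d)//B3LYP-D3(BJ)/def2-SVP in the gas phase. Third in the same order stands a reaction energy of -34.3 kcal/mol in electronic energy between the separate, relaxed molecules of the two sides at M06-2X/def2-TZVP//B3LYP-D3(BJ)/def2-SVP in the gas phase.

That leaves the second question, the distance of each single-point barrier from the barrier at the level of the geometry. Taking the levels in the order already used, in electronic energy in the gas phase, the change from B3LYP-D3(BJ)/def2-SVP to M06-2X/6-31G(d)//B3LYP-D3(BJ)/def2-SVP raises the barrier, counted from the separated molecules, by 1.7 kcal/mol. For the remaining level, in electronic energy in the gas phase, the change from B3LYP-D3(BJ)/def2-SVP to M06-2X/def2-TZVP//B3LYP-D3(BJ)/def2-SVP raises the barrier, counted from the separated molecules, by 3.5 kcal/mol.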